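Read as drawn, the reaction `CO[c:5]1o[cH:7][cH:3][cH:9]1.COC(=O)OC[CH:4]=[O:2]>>COC(=O)OC[C@H:4]1[C@@H:7]2O[C@@:5](OC)([CH:9]=[CH:3]2)[O:2]1` joins the furan `CO[c:5]1[cH:9][cH:3][cH:7]o1` to the aldehyde `COC(=O)OC[CH:4]=[O:2]`. Two bonds form, C7-C4 and C5-O2. The ring carbons C5 and C7 both stand next to the ring oxygen, and the aldehyde offers its carbon C4 to C7 and its oxygen O2 to C5. As the ring closes, C4-O2 drops to a single bond and C3-C9 rises to a double bond. The second member starts from `Cl[c:5]1[cH:9][cH:3][cH:7]o1`, and the two members differ in one group: a methoxy group in the first, a chlorine in the second. That group stands on C5, an atom that gains a bond in the step, so the change sits directly on the reacting atoms.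

The forecaster reasoned that the furan would push electron density toward the carbonyl. It expected C5 to carry positive charge at the saddle point. The forecaster argued that a methoxy group would stabilize that carbon by flanking it with a second oxygen donor. A chlorine on C5 should lend that charge weak help and should slightly depress the nucleophilicity of the furan. The forecaster expected the methoxy member to have the lower barrier and committed to a size for the gap.

Here the level is ωB97M-V/def2-TZVP//B3LYP-D3(BJ)/def2-SVP in the gas phase, energies are told in electronic energy and a barrier is measured from the separated molecules, save where something else is named. On the direction of the substituent effect, the blind forecast that the methoxy member would have the lower barrier holds: the barrier in electronic energy above the separated molecules at ωB97M-V/def2-TZVP//B3LYP-D3(BJ)/def2-SVP in the gas phase for the methoxy member, 11.4 kcal/mol, is lower than that for the chloro member, 20.5 kcal/mol. The blind forecast of 4.0 kcal/mol for the gap by which the methoxy member would lie below the other, both barriers taken in electronic energy above the separated molecules at ωB97M-V/def2-TZVP//B3LYP-D3(BJ)/def2-SVP in the gas phase, came out 5.1 kcal/mol too small. In the calculation, the barrier in electronic energy above the separated molecules at ωB97M-V/def2-TZVP//B3LYP-D3(BJ)/def2-SVP in the gas phase of the chloro member lies 9.1 kcal/mol above that of the methoxy member.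

What do the two saddle points look like, bond by bond? By bond order is meant the Wiberg bond order in the IAO basis, at B3LYP-D3(BJ)/def2-SVP. The bond to look at now is C5-O2, the one that closes on the substituted carbon. The share of its change in bond order that C5-O2 has made at the transition state of the methoxy member, 26%, is smaller than that at the transition state of the chloro member, 35%. Turning to C7-C4, the two members are about the same in the mean share of their change in bond order that the two forming bonds have made and the share of its change in bond order that C7-C4 has made, all at the transition state. At the transition state of the methoxy member, C7-C4 is further along than C5-O2, and at the transition state of the chloro member, C7-C4 is further along than C5-O2. On how evenly the two bonds change, the synchronicity at the transition state of the chloro member, 0.71, is larger than that at the transition state of the methoxy member, 0.56. Along the path, the transition state is central in both members.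

The step ends at `COC(=O)OC[C@@H]1O[C@]2(OC)C=C[C@H]1O2` in one member and at `COC(=O)OC[C@@H]1O[C@]2(Cl)C=C[C@H]1O2` in the other, and for these end points the reaction energy in electronic energy between the separate, relaxed molecules of the two sides at ωB97M-V/def2-TZVP//B3LYP-D3(BJ)/def2-SVP in the gas phase for the methoxy member, -8.9 kcal/mol, is lower than that for the chloro member, -3.8 kcal/mol. For a second view of the two barriers, the barrier in electronic energy above the separated molecules at B3LYP-D3(BJ)/def2-SVP in the gas phase for the methoxy member, 8.4 kcal/mol, is lower than that for the chloro member, 18.2 kcal/mol.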